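Question: for the ring closure of `C[C:2](=C(N)N)[C:1]#[N:3]` to `C[C@:2]1(C(N)=[NH2+])[N:3]=[C-:1]1`, how high is the barrier, and by how much does the number move when the level of theory is changed on the same set of optimised structures?

Answer. Begin with the groups around the reacting atoms. C2 carries a methyl group, the cyano carbon C1, and a double bond to a carbon that bears two amino groups. C1 is joined to C2 by a single bond and to N3 by a triple bond, and N3 has no other neighbour. In the product C2 keeps its methyl group and is now singly bonded to the carbon with the two nitrogen substituents, which is drawn as an amidinium group with a positive formal charge. C1 is drawn with a negative formal charge. The product is thus neutral overall and carries two opposite formal charges.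

Now the bonds. C2-N3 forms, and this is the only new bond. C1 is already joined to both C2 and N3, so the new bond closes a ring of three atoms, and the reacting atoms at the saddle point make up such a ring of three atoms. C1-N3 drops to a double bond in the drawing, and one C-N bond of the carbon that bears the two amino groups rises to a double bond.

How high is the climb to that saddle point? For what comes next, energies are given in electronic energy at B3LYP-D3(BJ)/def2-SVP in the gas phase, unless something else is named, and a barrier is counted from the minimum at the reactant end of the path. For the geometry's own level the calculation gives a barrier of 61.6 kcal/mol in electronic energy above the minimum at the reactant end of the path at B3LYP-D3(BJ)/def2-SVP in the gas phase. Where does the product end lie? The calculation gives a reaction energy of 52.5 kcal/mol in electronic energy between the minima at the two ends of the path at B3LYP-D3(BJ)/def2-SVP in the gas phase.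

What do the two other functionals give as single points on these structures? The first of them yields a barrier of 60.2 kcal/mol in electronic energy above the minimum at the reactant end of the path at M06-2X/def2-TZVP//B3LYP-D3(BJ)/def2-SVP in the gas phase. According to the calculation, going from B3LYP-D3(BJ)/def2-SVP to M06-2X/def2-TZVP//B3LYP-D3(BJ)/def2-SVP, in electronic energy in the gas phase, lowers the barrier, counted from the minimum at the reactant end of the path, by 1.4 kcal/mol. For the product end it gives a reaction energy of 48.8 kcal/mol in electronic energy between the minima at the two ends of the path at M06-2X/def2-TZVP//B3LYP-D3(BJ)/def2-SVP in the gas phase.

The second functional yields a barrier of 58.6 kcal/mol in electronic energy above the minimum at the reactant end of the path at ωB97M-V/def2-TZVP//B3LYP-D3(BJ)/def2-SVP in the gas phase. Its value for the product end is a reaction energy of 48.6 kcal/mol in electronic energy between the minima at the two ends of the path at ωB97M-V/def2-TZVP//B3LYP-D3(BJ)/def2-SVP in the gas phase. As for the shift, the calculation finds that going from B3LYP-D3(BJ)/def2-SVP to ωB97M-V/def2-TZVP//B3LYP-D3(BJ)/def2-SVP, in electronic energy in the gas phase, lowers the barrier, counted from the minimum at the reactant end of the path, by 3.0 kcal/mol.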